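The question is which bonds change in `C=C[S:6]CC.C[C:9](=[O:2])[O:4][OH:5]>>C=C[S@:6](CC)=[O:5].C[C:9]([OH:2])=[O:4]`, and what barrier this step carries. As drawn, from left to right, this step is an oxidation of a sulfide or thiophene at sulfur by a peracid. Two bonds have to be made, S6-O5 and H5-O2, and two have to be broken, O5-H5 and O5-O4. Two further bonds change their order as drawn: O4-C9 rises to a double bond and C9-O2 drops to a single bond. All six changes belong to the same step. The sulfide, `C=C[S:6]CC`, is ethyl vinyl sulfide. Its S6 is a divalent sulfur bearing an ethyl group and a vinyl group, and it is the one heteroatom of that molecule. The carbon-carbon double bond of the vinyl group stands unchanged on both sides of the arrow. The oxidant, `C[C:9](=[O:2])[O:4][OH:5]`, is peracetic acid. Its C9 bears a methyl group, the doubly bonded O2 and the singly bonded O4; O4 is joined to O5, and O5 carries H5. Neither molecule contains a ring, and neither carries a formal charge as drawn. O5 is the atom that passes from the acid to S6, and H5 passes from O5 to O2. In the sulfoxide, `C=C[S@@:6](=[O:5])CC`, S6 bears the ethyl group, the vinyl group and a doubly drawn O5, and it is drawn with a defined configuration. The acid has become acetic acid, `C[C:9](=[O:4])[OH:2]`, in which O2 carries the former H5 and O4 is the carbonyl oxygen. Electronic energies in the gas phase, barriers from the separated molecules; both levels on geometries from B3LYP-D3(BJ)/def2-SVP. This step's barrier reads 6.8 kcal/mol at B3LYP-D3(BJ)/def2-SVP and 5.8 kcal/mol at B3LYP-D3(BJ)/def2-TZVP, a move by -1.0 kcal/mol. The 68 steps of its class computed alike show +0.6 kcal/mol in the median for that change, eight of ten between -0.5 kcal/mol and +2.1 kcal/mol: this step lies under the lower end of that span. In eight of ten or more of these steps the class's median, added to the barrier at B3LYP-D3(BJ)/def2-SVP, gave the barrier at B3LYP-D3(BJ)/def2-TZVP to within 1.5 kcal/mol: on a next step of the class computed alike allow for that much. On this step itself 6.8 kcal/mol with the median added gives 7.4 kcal/mol, 1.6 kcal/mol from the 5.8 kcal/mol at B3LYP-D3(BJ)/def2-TZVP: outside that allowance; taken as it is, the barrier at B3LYP-D3(BJ)/def2-SVP misses that at B3LYP-D3(BJ)/def2-TZVP by 1.0 kcal/mol; this step is itself among the 68 steps counted.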